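The step `COC(=O)c1ccc([C:3]#[N+:4][CH-:7]/[CH:1]=[CH:6]/C)cc1>>COC(=O)c1ccc([C:3]2=[N:4][CH:7]=[CH:1][C@H:6]2C)cc1` has one new bond to make, C3-C6, and, as drawn, none to break. C3 carries the benzene ring with the ester group. C6, the end of the vinyl arm on C7, carries the methyl group. Closing C3-C6 gives a five-membered ring of C3, N4, C7, C1 and C6. The other drawn bonds then rearrange: C1-C6 drops to a single bond, C7-C1 rises to a double bond, and C3-N4 is drawn triple in the reactant and double in the product. As drawn, from left to right, this step is a 1,5-electrocyclisation of a C-vinyl nitrile ylide.

The saddle point of this step and the minima on both sides were optimised at B3LYP-D3(BJ)/def2-SVP, and every other level named here is a single point on those geometries. The setting, unless another is named: electronic energy, B3LYP-D3(BJ)/def2-SVP, the gas phase, with a barrier measured from the reactant at its lowest located minimum. How high is the barrier to closing C3-C6, and how much does that number depend on the level? What does each change of level do to it?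

First the basis set and the dispersion term are changed at once: in electronic energy in the gas phase, the change from B3LYP-D3(BJ)/def2-SVP to B3LYP/6-31G(d)//B3LYP-D3(BJ)/def2-SVP raises the barrier, counted from the reactant at its lowest located minimum, by 1.4 kcal/mol. The dispersion term alone comes next: at B3LYP-D3(BJ)/def2-SVP, in electronic energy, the D3(BJ) dispersion term lowers the barrier, counted from the reactant at its lowest located minimum, by 2.8 kcal/mol. With the dispersion term kept, a change of basis set alone gives the next shift: in electronic energy in the gas phase, the change from B3LYP-D3(BJ)/def2-SVP to B3LYP-D3(BJ)/def2-TZVP//B3LYP-D3(BJ)/def2-SVP moves the barrier, counted from the reactant at its lowest located minimum, by 0.4 kcal/mol: the two values count as about the same. Then the functional changes while the basis set stays: in electronic energy in the gas phase, the change from B3LYP-D3(BJ)/def2-SVP to PBE0-D3(BJ)/def2-SVP//B3LYP-D3(BJ)/def2-SVP moves the barrier, counted from the reactant at its lowest located minimum, by 0.6 kcal/mol: the two values count as about the same. Last, functional and basis set change at once: in electronic energy in the gas phase, the change from B3LYP-D3(BJ)/def2-SVP to ωB97X-D/def2-TZVP//B3LYP-D3(BJ)/def2-SVP moves the barrier, counted from the reactant at its lowest located minimum, by 0.7 kcal/mol: the two values count as about the same.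

For the closure of C3-C6 itself, on the geometries optimised at B3LYP-D3(BJ)/def2-SVP, the saddle point's and those of the minima on both sides, the barrier in electronic energy above the reactant at its lowest located minimum in the gas phase comes to 11.9 kcal/mol at B3LYP-D3(BJ)/def2-SVP, 13.3 kcal/mol at B3LYP/6-31G(d), 14.7 kcal/mol at B3LYP/def2-SVP, 11.5 kcal/mol at B3LYP-D3(BJ)/def2-TZVP, 11.3 kcal/mol at PBE0-D3(BJ)/def2-SVP and 11.2 kcal/mol at ωB97X-D/def2-TZVP.

What energy separates the open chain `C/C=C/[CH-][N+]#Cc1ccc(C(=O)OC)cc1` from the ring `COC(=O)c1ccc(C2=NC=C[C@H]2C)cc1`? The geometry's own level gives a reaction energy of -39.8 kcal/mol at B3LYP-D3(BJ)/def2-SVP in the gas phase, in electronic energy, between the reactant and the product, each at its lowest located minimum. Next stand a reaction energy of -38.4 kcal/mol at B3LYP/6-31G(d)//B3LYP-D3(BJ)/def2-SVP in the gas phase, in electronic energy, between the reactant and the product, each at its lowest located minimum and a reaction energy of -36.0 kcal/mol at B3LYP/def2-SVP//B3LYP-D3(BJ)/def2-SVP in the gas phase, in electronic energy, between the reactant and the product, each at its lowest located minimum. Then come a reaction energy of -38.5 kcal/mol at B3LYP-D3(BJ)/def2-TZVP//B3LYP-D3(BJ)/def2-SVP in the gas phase, in electronic energy, between the reactant and the product, each at its lowest located minimum and a reaction energy of -45.9 kcal/mol at PBE0-D3(BJ)/def2-SVP//B3LYP-D3(BJ)/def2-SVP in the gas phase, in electronic energy, between the reactant and the product, each at its lowest located minimum. The last value is a reaction energy of -46.6 kcal/mol at ωB97X-D/def2-TZVP//B3LYP-D3(BJ)/def2-SVP in the gas phase, in electronic energy, between the reactant and the product, each at its lowest located minimum.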